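`c1cncc([CH2:4][C:8][Cl:1])c1`

Two bonds have to change hands, H4-C8, which has to be made, and H4-C4, which has to be broken, in the reaction as drawn: `c1cncc([CH2:4][C:8][Cl:1])c1>>c1cncc(/[CH:4]=[CH:8]\[Cl:1])c1`. As drawn, from left to right, this step is a 1,2-shift of hydrogen in a singlet carbene.

The reactant, `c1cncc([CH2:4][C:8][Cl:1])c1`, is a pyridine ring with a side chain of two carbons. One ring carbon lies between the ring nitrogen and the ring carbon that carries this chain. C4 is the chain atom bound to the ring. It has four single bonds: to that ring carbon, to C8, to H4 and to a second hydrogen that bears no label. C8 is the end of the chain and the carbene carbon. Its drawn neighbours are C4 and Cl1, and it bears no hydrogen. H4 therefore starts on the carbon next to the carbene carbon, and the two reacting carbons are directly bonded to each other. The pyridine ring is drawn alike on both sides of the arrow, with the same atoms and the same attachment to C4. The unnamed hydrogen also appears on C4 on both sides.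

In this step H4-C4 breaks, H4-C8 forms, and C4-C8 rises to a double bond. The product, `c1cncc(/[CH:4]=[CH:8]\[Cl:1])c1`, is a vinyl chloride carrying the pyridine ring, and what is new in it is the bond from C8 to H4 and the double bond between the two chain carbons. C4 now bears the ring and one hydrogen, and C8 bears Cl1 and the former H4. As drawn, Cl1 and the ring stand on the same side of the new double bond.

Both barriers count from the reactant at its lowest located minimum, at B3LYP-D3(BJ)/def2-SVP, with geometries and harmonic frequencies of that level, as an ideal gas at 298.15 K and 1 atm; in this class one molecule passes through the saddle point.

From electronic to Gibbs free energy a barrier adds three changes: zero-point energy, thermal enthalpy, and entropy times minus the temperature.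

A correction of -1.1 kcal/mol leads from 10.5 kcal/mol in electronic energy to 9.4 kcal/mol in free energy.

117 reactions counted for the class: a median correction of -1.6 kcal/mol, four in five between -2.6 kcal/mol and -0.8 kcal/mol; here it lies inside that range.

Taking 1.6 kcal/mol off the electronic barrier of each of these reactions gave the one in free energy to within 1.0 kcal/mol in at least four cases in five: the margin to keep.

Here: 10.5 kcal/mol less 1.6 kcal/mol leaves 8.9 kcal/mol, against 9.4 kcal/mol computed: 0.5 kcal/mol apart, inside the margin.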